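I begin with what the forecaster had: the drawn structures, the bonds that change, the level and the medium. It had no calculated energy, length or bond order. I read the same drawing: `COC(=O)C[C@:11]12[N:4]=[N:2][C@H:10]([N:6]=[N:9]1)[CH:7]=[C:3]2C>>COC(=O)C[c:11]1[n:4][n:2][cH:10][cH:7][c:3]1C.[N:6]#[N:9]`.

As drawn, from left to right, this step is a retro-Diels-Alder loss of dinitrogen from the bicyclic adduct of an azine and an alkyne.

I take the left side. C11 and C10 are the two bridgehead carbons. C11 carries the methylene arm with the methyl ester group and has no hydrogen. C10 carries one hydrogen. From C11 a six-membered ring runs through N4, N2, C10, C7 and C3 and back to C11. That ring holds a nitrogen-nitrogen double bond, N2-N4, and a carbon-carbon double bond, C3-C7. C3 carries a methyl group. Across the ring, N9 and N6 form a double-bonded bridge that links C11 to C10. On the right side the bridge has left as dinitrogen. The six ring atoms remain, now with three double bonds in the ring. Two bonds break: C11-N9 and N6-C10.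

Now the forecaster's line of thought. It reasoned that the step should be easy. The leaving dinitrogen would form its triple bond as the two bonds break, and the ring should gain stabilisation at the same moment. The forecaster concluded that the driving force would be large. It guessed a barrier on that account, and it expected an early transition state. The forecaster expected both breaking bonds to stretch past their starting lengths, and it guessed a distance for each. It expected the more substituted C11 to stretch its bond to N9 slightly further than C10 stretches N6-C10.

Now the calculation, and I take the bonds in turn. The optimised reactant has C11-N9 measuring 1.53 Å at the reactant end of the path. Moving to the saddle point, I find C11-N9 measuring 1.69 Å at the transition state. The forecast of 2.05 Å for C11-N9 proved 0.36 Å too long. The other breaking bond starts with N6-C10 measuring 1.52 Å at the reactant end of the path. The saddle point has N6-C10 measuring 1.67 Å at the transition state. The forecast of 2.00 Å for N6-C10 proved 0.33 Å too long.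

Next I want the height of the barrier. Unless something else is named, barriers are counted from the minimum at the reactant end of the path and given in enthalpy, in the gas phase, at ωB97M-V/def2-TZVP//B3LYP-D3(BJ)/def2-SVP. The barrier in enthalpy above the minimum at the reactant end of the path in the gas phase, always with the saddle point and the minima on both sides as optimised at B3LYP-D3(BJ)/def2-SVP, comes to 0.2 kcal/mol at B3LYP-D3(BJ)/def2-SVP, 0.0 kcal/mol at B3LYP/6-31G(d), 0.8 kcal/mol at M06-2X/6-311+G(d,p), 1.2 kcal/mol at ωB97X-D/def2-TZVP and 1.1 kcal/mol at ωB97M-V/def2-TZVP. The blind forecast of 10.0 kcal/mol for the barrier in enthalpy above the minimum at the reactant end of the path at ωB97M-V/def2-TZVP//B3LYP-D3(BJ)/def2-SVP in the gas phase proved 8.9 kcal/mol too high. For the step from end to end I note a reaction energy that comes to -64.7 kcal/mol in enthalpy between the minima at the two ends of the path at ωB97M-V/def2-TZVP//B3LYP-D3(BJ)/def2-SVP in the gas phase.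

One question remains: the look of the transition state. Bond orders are Wiberg bond orders in the IAO basis and charges are IAO charges, at B3LYP-D3(BJ)/def2-SVP. The breaking bonds carry a bond order of 0.70 for C11-N9 at the transition state and a bond order of 0.72 for N6-C10. For the bridge I read a bond order of 2.19 for N9-N6. In the ring I read a bond order of 1.83 for N2-N4 and a bond order of 1.71 for C3-C7. For the charges I set side by side N9 with a charge of -0.09 e at the reactant end of the path and N9 with a charge of -0.06 e at the transition state. I do the same for the partner atom: N6 with a charge of -0.08 e at the reactant end of the path and N6 with a charge of -0.05 e at the transition state. Now I measure progress. C11-N9 stands at 22% of its change in bond order, and N6-C10 stands at 21% of its change in bond order. The path runs in one stage. At the transition state, C11-N9 and N6-C10 are about equally far along. The blind forecast that the transition state would be early holds: this is an early transition state.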